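A: Two bonds have to form and one has to break in this reaction: `c1c(C)c(cc2c1occ2/[CH:6]=[N:8]\c1ccc(F)cc1)OC.[OH:4][C:10](=O)[C@@H]1CCC[N:7]1[C:5]1=[CH:11]COCC1>>c12c(coc2cc(C)c(OC)c1)[C@H:6]([NH:8]c1ccc(cc1)F)[C@@H:11]1COCC/[C:5]1=[N+:7]1/CCC[C@H]1[C:10]([O-:4])=O`. C6-C11 and N8-H4 are the new bonds, and H4-O4 is lost.

B: What else differs between the two sides as drawn?

A: C5-C11 becomes single, N7-C5 rises to a double bond, and C6-N8 becomes single. H4 sits on O4 in the reactant and on N8 in the product. In the product N7 carries a formal positive charge and O4 a formal negative one.

B: What do we call this step?

A: The change drawn is an addition of a proline enamine to an imine.

B: Then what is the barrier, and which number deserves that name?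

A: We need a convention first: the scale is gas-phase electronic energy, from the separate molecules, except where stated. Behind the geometries and energies stands OrbMol v2 (a neural network potential). In the calculation the step has a barrier that comes to 2.5 kcal/mol above the isolated molecules, in electronic energy. The path began from one starting conformer.

B: That is the bare electronic figure. What does free energy do to it?

A: Free energy (Grimme's treatment of low modes, 1 atm and 298 K) instead of electronic energy raises the barrier counted from the separate molecules by 16.4 kcal/mol. The computed step then shows a barrier that comes to 18.9 kcal/mol above the separate molecules, in free energy.

B: What does the treatment of the low modes amount to?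

A: Each vibration receives an entropy between that of a harmonic oscillator and that of a free rotor, the softer the vibration the closer to the rotor, while zero-point energy and enthalpy stay harmonic.

B: Now the zero. Two partners offer two places to count from. How far apart do they lie?

A: The electronic barrier is 16.9 kcal/mol higher from the two partners' complex than from the separate molecules.

B: What is the electronic figure on that second count?

A: The saddle point stands at a barrier that comes to 19.4 kcal/mol above the partners' complex, in electronic energy.

B: And the free energy on that count?

A: The computation shows a barrier that comes to 20.5 kcal/mol above the two partners' complex, in free energy.

B: Where does the step lead?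

A: This reaction shows a 1.1 kcal/mol reaction energy between the two end minima (from the complex, not from the separated molecules), in electronic energy. The potential was trained to match ωB97M-V with def2-TZVPD. A fit to DFT on like steps lowered the energy of the saddle point by three tenths of a kcal/mol. Electronic energies hold no zero-point energy, while a hydrogen moves in this step.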